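`COC(=O)C[N-:4]/[N+:5](C)=[N:9]/C.C[CH:8]=[CH2:1]>>COC(=O)C[N:4]1[N:5](C)[N:9](C)[CH2:1][C@@H:8]1C`

`CCOC(=O)[N-:4]/[N+:5](C)=[N:9]/C.C[CH:8]=[CH2:1]>>CCOC(=O)[N:4]1[N:5](C)[N:9](C)[CH2:1][C@@H:8]1C`

Taken from left to right as drawn, the one reaction is a 1,3-dipolar cycloaddition of an azimine to an alkene and so is the other.

The two reactions differ in one group, the substituent on N4: a (methoxycarbonyl)methyl group in the (methoxycarbonyl)methyl member, an ethoxycarbonyl group in the ethoxycarbonyl member. The left-hand side of each reaction holds two molecules: the azimine, with N4, N5 and N9 in a row, a negative formal charge on N4 and a positive formal charge on N5; and the alkene, whose doubly bonded carbons are C1, a methylene end, and C8, which bears a methyl group. The right-hand side holds a single molecule, a saturated five-membered ring of N4, N5, N9, C1 and C8, with no formal charges. In both members two new bonds appear on the right-hand side: N9-C1 forms and N4-C8 forms. N9-N5, drawn double on the left, drops to a single bond, and C1-C8 drops to a single bond. No pair of bonded atoms is separated. The changed group sits on N4 on both sides, an atom that gains a new bond. In the (methoxycarbonyl)methyl member a methylene carbon links N4 to the ester carbonyl carbon; in the ethoxycarbonyl member the carbonyl carbon is itself bonded to N4.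

What is compared throughout is the electronic reaction energy at B3LYP-D3(BJ)/def2-SVP; one definition serves both members: right-hand side less left-hand side, taken between the separate, relaxed molecules of the two sides; lower means further towards the negative; at 1.0 kcal/mol or less apart, two reaction energies are too close to call; in the solvent model no structure is relaxed again: reactants and products stand as optimised in the gas phase.

The reaction energies in the gas phase are -32.5 kcal/mol (the (methoxycarbonyl)methyl member) and -49.3 kcal/mol (the ethoxycarbonyl member): the ethoxycarbonyl member is lower in reaction energy by 16.8 kcal/mol.

In a conductor-like polarizable continuum model of acetonitrile the (methoxycarbonyl)methyl member shows a reaction energy of -28.6 kcal/mol, the ethoxycarbonyl member one of -43.1 kcal/mol: a difference of 14.5 kcal/mol, and the ethoxycarbonyl member lies lower.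

On paper, the ethoxycarbonyl member's reaction forwards and the (methoxycarbonyl)methyl member's backwards add up to an exchange, whose energy is the ethoxycarbonyl member's reaction energy less the (methoxycarbonyl)methyl member's.

Between the gas phase and the conductor-like model of acetonitrile the shifts in reaction energy are +3.9 kcal/mol for the (methoxycarbonyl)methyl member, +6.2 kcal/mol for the ethoxycarbonyl member; the difference between the two changes by 2.3 kcal/mol, from -16.8 kcal/mol to -14.5 kcal/mol.

From 214 reactions of this class 289 pairs were formed and counted: signs aside, the median is 6.1 kcal/mol for a reaction energy's shift and 1.0 kcal/mol for a difference's change, and 1.7 kcal/mol bounds the change in eight pairs out of ten; a lower member can be named in the gas phase in 224 pairs: in the conductor-like model of acetonitrile the same member is lower in 193, the other in 1, and the call is too close in 30; that count includes this pair.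

Given a further pair from this class, carry the difference in the gas phase over unchanged; eight times out of ten the difference in the conductor-like model of acetonitrile lies within 1.7 kcal/mol of that; the lower member stays the lower in 193 of 224 pairs that can be ranked; one reaction energy alone shifts by 6.1 kcal/mol in the median, at least double the 1.0 kcal/mol of a difference; the counts compare one setting with the other and give no verdict on the continuum model.

This pair: a change of 2.3 kcal/mol in the difference, outside the 1.7 kcal/mol that covers eight pairs in ten; and the ethoxycarbonyl member keeps the lower reaction energy from the gas phase to the conductor-like model of acetonitrile.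

How often such an estimate holds was counted on some computed cases of the class; for further cases it may hold less often.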